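What do people mean by "the barrier" of this step, when one saddle point can be quoted as several numbers?

Two bonds carry your question, and both stand in the drawn reaction `n1(ncc(Nc2nc3c(cc(-c4cc[c:6](cc4)[O-:7])cc3OC)cn2)c1)C.[CH3:1][Br:2]>>n1n(cc(c1)Nc1ncc2cc(-c3cc[c:6](cc3)[O:7][CH3:1])cc(c2n1)OC)C.[Br-:2]`: O7-C1 forms and C1-Br2 breaks. In the substrate O7 bears the negative charge, C1 is the methyl carbon of the bromomethane, and Br2 appears in the products as bromide.

The drawing shows a halide displacement at carbon by an aryloxide.

Three things are open. How high does the saddle point lie? How does that number shift from one kind of energy to the next? And from where is it counted?

For what comes, gas-phase electronic energy is meant, counted from the separate molecules, except where stated. Behind both geometries and energies stands a neural network potential, OrbMol v2.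

On that footing the saddle point carries a 2.2 kcal/mol barrier, in electronic energy, above the separate molecules. The path was followed from one starting conformer.

Now the kind of energy. Treating low modes after Grimme means giving each vibration an entropy between that of a harmonic oscillator and that of a free rotor, closer to the rotor the softer the vibration, while zero-point energy and enthalpy stay harmonic. On the scale of free energy (1 atm, 298 K, Grimme's treatment of low modes), the barrier from the isolated molecules lies 11.9 kcal/mol higher than in electronic energy. The saddle point then carries a 14.1 kcal/mol barrier, in free energy, above the isolated molecules.

Next, the count itself. Two molecules offer two zeros: the molecules apart, and the pair that they form with each other. From the complex of both partners the electronic barrier is 8.8 kcal/mol higher than from the separated molecules. The calculation arrives at an 11.0 kcal/mol barrier, in electronic energy, above the partners' complex. For the free energy, the matching figure is a 13.2 kcal/mol barrier, in free energy, above the complex of the two partners. The potential imitates ωB97M-V with def2-TZVPD.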